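In `CC(=O)[C:5]#[N+:9][O-:8].OC[C:7]#[CH:3]>>CC(=O)[c:5]1[n:9][o:8][cH:3][c:7]1CO`, an acetyl group sits on C5, the carbon end of the nitrile oxide, and a hydroxymethyl group sits on C7, the inner carbon of the alkyne; C3, the outer alkyne carbon, carries one hydrogen. The nitrile oxide is a chain of three reacting atoms, C5, N9 and O8, with a triple bond from C5 to N9, a positive formal charge on N9 and a negative one on O8. Its acetyl group places a ketone carbonyl directly on C5. The alkyne is propargyl alcohol, whose hydroxyl group stands on the methylene carbon attached to C7. In the one step drawn, C5-C7 forms and O8-C3 forms, joining the two molecules at both ends. C5-N9 and C7-C3, each a triple bond in the reactants, are drawn as double bonds in the product, and the formal charges on N9 and O8 are gone. What is new in the product is a ring of five atoms: C3 now bears O8 and its hydrogen, and C7 now bears C5 and the hydroxymethyl group.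

For this reaction's class there is a card (the numbers of one class's reactions, counted together), made from 47 reactions that we computed ourselves; as drawn, each is a 1,3-dipolar cycloaddition of a nitrile oxide to an alkyne; all of them pair a nitrile oxide with a terminal alkyne; where a reaction has more than one path, the card counts the one that bonds the substituted carbon of the alkyne to the carbon end of the dipole. The setting: electronic energy, ωB97M-V/def2-TZVP//B3LYP-D3(BJ)/def2-SVP, the gas phase; a barrier is measured from the separated molecules. Eight of ten barriers of the card lie between 10.7 kcal/mol and 16.7 kcal/mol; the median is 14.2 kcal/mol. For a member left out, the estimate by the others' median lies 1.9 kcal/mol from its calculated barrier on the mean; it comes within two kcal/mol for 66% of the members. For this reaction, left out of the count, the card says 14.4 kcal/mol. This reaction's barrier from the calculation itself is 9.9 kcal/mol. This reaction's barrier falls under the lower end of the span of eight of ten of the card's barriers. Estimate and calculation lie 4.5 kcal/mol apart, the estimate too high; on the mean the card errs by 1.9 kcal/mol, so this miss is the larger. At the saddle point, C5-C7 measures 2.20 Å to 2.29 Å in eight of ten of the card's reactions, 2.25 Å by the card's estimate and 2.29 Å in the calculation; O8-C3 measures 2.26 Å to 2.39 Å in eight of ten of the card's reactions, 2.32 Å by the card's estimate and 2.38 Å in the calculation.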